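`N#CC[C:4]1=[CH:7][C:1](=O)[C@H:9]1C#N`

C1-C9 is the bond that has to be broken, and C1-C7, C4-C9 and C7-C4 are the bonds that have to change order, in the reaction `N#CC[C:4]1=[CH:7][C:1](=O)[C@H:9]1C#N>>N#CC/[C:4]([CH:7]=[C:1]=O)=[CH:9]\C#N`. The step drawn here, read from left to right, is an electrocyclic ring opening of a cyclobutenone to a vinylketene. The reactant holds a four-membered ring of carbon atoms, in the sequence C1, C7, C4, C9, with C9 bonded back to C1. C1 is the carbonyl carbon of the ring and bears the oxygen through a double bond. C7 bears one hydrogen and is joined to C4 by the double bond of the ring. C4 bears a cyanomethyl group, whose methylene end is attached directly to the ring. C9 is the saturated carbon of the ring: it bears one hydrogen and a cyano group, and it is a stereocentre as drawn. C1-C9 therefore joins the carbonyl carbon to the carbon that bears the cyano group. When C1-C9 breaks, the ring opens and the same four carbons form an open chain with C1 and C9 at its ends. C1-C7 rises to a double bond, and C1 now bears the oxygen and C7, which makes up the ketene end of the product. C7-C4 drops to a single bond. C4-C9 rises to a double bond, on which the drawn product places the cyano group of C9 cis to the cyanomethyl group of C4. C9 now bears its hydrogen and cyano group as an alkene carbon and is no longer a stereocentre. Both barriers count from the minimum at the reactant end of the path, at B3LYP-D3(BJ)/def2-SVP in the gas phase, with geometries and harmonic frequencies of that level; in this class one molecule passes through the saddle point. The energy that vibrations keep at absolute zero, the zero-point energy, differs between starting point and saddle point: that difference is added. A correction of -1.5 kcal/mol leads from 17.0 kcal/mol in electronic energy to 15.5 kcal/mol with zero-point energy. 96 reactions counted for the class: a median correction of -1.6 kcal/mol, four in five between -1.8 kcal/mol and -1.4 kcal/mol. Taking 1.6 kcal/mol off the electronic barrier of each of these reactions gave the one with zero-point energy to within 0.2 kcal/mol in at least four cases in five: the margin to keep. What the median correction gives here, 15.4 kcal/mol, misses the computed 15.5 kcal/mol by 0.1 kcal/mol: inside the margin.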